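What can be trusted before any calculation? Only the drawings. The small molecule is `[CH:10]#[N+:4][O-:9]`: C10 bears a hydrogen, N4 stands in the middle and O9 sits at the other end. The ring molecule is `O=C1C=C(Br)C(=O)[CH:5]=[CH:7]1`, a six-membered ring with two carbonyl groups and one bromine. C5 and C7 each bear a hydrogen, and each is bonded to a carbonyl carbon. The same molecule, labelled at its other double bond, is `O=C1C=CC(=O)[CH:2]=[C:8]1Br`: here C8 bears the bromine, C2 bears a hydrogen, and both again have a carbonyl carbon as neighbour.

Which bonds must change? Each path joins C10 and O9 to the two ends of one double bond and closes a ring of five atoms. On path 2, drawn as `[CH:10]#[N+:4][O-:9].O=C1C=C(Br)C(=O)[CH:5]=[CH:7]1>>O=C1C=C(Br)C(=O)[C@H:5]2[CH:10]=[N:4][O:9][C@@H:7]12`, C10-C5 and O9-C7 form. Path 1 uses the same double bond the other way round: C10-C7 and O9-C5 form. On both, C5-C7 drops to a single bond and, as on every path, C10-N4 drops from a triple to a double bond. On path 4, C10-C2 and O9-C8 form; on path 3, C10-C8 and O9-C2 form. On both of these, C2-C8 drops to a single bond, and C8 keeps its bromine as it joins the new ring.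

What would one expect from these structures alone? The forecaster mistook C10 for the more nucleophilic end of the small molecule, which in a nitrile oxide is the oxygen, and so reasoned that C10 would seek the more electrophilic alkene carbon. It reasoned that the inductive pull of the bromine would leave C7 slightly more electrophilic than C5. The forecaster expected that path 1 would edge out path 2 and that the two would stay close. At C8 the bromine should stand in the way and should donate lone-pair density, leaving that carbon less electrophilic. On that reasoning, path 4 should avoid both troubles by sending C10 to C2 and the small oxygen to C8. The forecaster thought that path 3 would be the worst. It argued that both paths at the bromine-bearing bond should lie above those at the open bond, since a carbon bearing bromine would have to become quaternary in the transition state.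

Unless something else is named, barriers are counted from the separated molecules and given in electronic energy, in the gas phase, at ωB97M-V/def2-TZVP//B3LYP-D3(BJ)/def2-SVP. On the order of the four barriers, the blind forecast that the barriers would rise in the order path 1, path 2, path 4 and path 3 holds as far as the calculation tells them apart: in rising order of the barrier in electronic energy above the separated molecules at ωB97M-V/def2-TZVP//B3LYP-D3(BJ)/def2-SVP in the gas phase: path 1, 11.0 kcal/mol, and path 2, 11.1 kcal/mol, and path 4, 11.8 kcal/mol, about the same; path 3, 13.7 kcal/mol.

Can paths 1 and 2 be told apart? The barrier in electronic energy above the separated molecules at ωB97M-V/def2-TZVP//B3LYP-D3(BJ)/def2-SVP in the gas phase of path 2 and that of path 1 lie 0.1 kcal/mol apart, which counts as about the same. Path 1 and path 2 lie too close to name a winner. How does path 4 stand beside path 1? The barrier in electronic energy above the separated molecules at ωB97M-V/def2-TZVP//B3LYP-D3(BJ)/def2-SVP in the gas phase of path 4 and that of path 1 lie 0.8 kcal/mol apart, which counts as about the same. And path 3? The barrier in electronic energy above the separated molecules at ωB97M-V/def2-TZVP//B3LYP-D3(BJ)/def2-SVP in the gas phase of path 3 lies 2.7 kcal/mol above that of path 1. Across the four paths the calculation comes to a range of 2.7 kcal/mol between the lowest and the highest value of the barrier in electronic energy above the separated molecules at ωB97M-V/def2-TZVP//B3LYP-D3(BJ)/def2-SVP in the gas phase in the series.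

The next thing to ask is how far the new bonds have come at each saddle point. The bond orders are of Wiberg's kind, in the IAO basis and the charges are IAO charges, at B3LYP-D3(BJ)/def2-SVP. The reacting atoms form a ring of five atoms at every transition state. Path 2 has 2.13 Å for C10-C5 and 2.32 Å for O9-C7 at the transition state of path 2, and path 1 has 2.12 Å for C10-C7 and 2.34 Å for O9-C5 at the transition state of path 1. Path 4 has 2.08 Å for C10-C2 and 2.43 Å for O9-C8 at the transition state of path 4. At the transition state of path 4, O9-C8 is less advanced than C10-C2. Path 3 has 2.10 Å for C10-C8 and 2.27 Å for O9-C2 at the transition state of path 3. The transition state is early in all four paths.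

What does C8, the atom with the bromine, carry at these saddle points? The calculation shows a charge of -0.09 e on C8 at the transition state of path 4 and a charge of -0.11 e on C8 at the transition state of path 3.

That leaves the far side of each path, the products. In rising order of the reaction energy in electronic energy between the separate, relaxed molecules of the two sides at ωB97M-V/def2-TZVP//B3LYP-D3(BJ)/def2-SVP in the gas phase: path 4, -41.9 kcal/mol; path 1, -40.6 kcal/mol, and path 2, -40.3 kcal/mol, about the same; path 3, -37.8 kcal/mol.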